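`COC(=O)C[N+:5]([B-:8](F)(F)[CH2:1][CH:6]=[CH2:9])=[CH2:3]>>COC(=O)C[N:5]([B:8](F)F)[CH2:3][CH2:9][CH:6]=[CH2:1]`

`F[B-:8](F)([CH2:1][CH:6]=[CH2:9])[N+:5](Cc1ccccc1)=[CH2:3]>>F[B:8](F)[N:5](Cc1ccccc1)[CH2:3][CH2:9][CH:6]=[CH2:1]`

Each of the two reactions drawn here, read from left to right, is a transfer of the allyl group from boron to the imine carbon within the adduct of an allylborane with an imine, over a ring of six, giving an aminoborane.

What stays the same in both reactions is the reacting core. Boron atom B8 carries two fluorine atoms and the allyl group, which is attached through C1 and continues through C6 to the terminal methylene carbon C9. B8 is also bonded to N5, and N5 is joined by a double bond to the methylene carbon C3. As drawn, B8 bears a formal negative charge and N5 a formal positive one. In the (methoxycarbonyl)methyl member and the benzyl member alike, C9-C3 forms and C1-B8 breaks. In the same step, C6-C1 rises to a double bond, while C9-C6 and N5-C3 each drop to a single bond. The atoms C1, C6, C9, C3, N5 and B8 make up the ring of six.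

The one group that is changed sits directly on N5, an atom of that ring, and N5 is bonded to C3, the carbon at which the new bond forms. In the (methoxycarbonyl)methyl member this group is a methylene carbon bearing a methyl ester; in the benzyl member it is a methylene carbon bearing a phenyl ring. No bond within either group forms or breaks. Each product is a neutral aminoborane: N5 keeps its group and its bond to B8, which retains both fluorine atoms, and it also carries a four-carbon chain running through C3, C9 and C6 to the methylene end C1.

Electronic energy and the gas phase apply to every barrier here; which barrier is the lower is said only for gaps over 1.0 kcal/mol; either member's barrier starts from the reactant at its lowest located minimum; no structure is optimised anew for either level: the geometries are those of B3LYP-D3(BJ)/def2-SVP.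

At B3LYP/def2-SVP the calculation gives 5.8 kcal/mol for the (methoxycarbonyl)methyl member and 7.3 kcal/mol for the benzyl member: the (methoxycarbonyl)methyl member has the lower barrier, by 1.5 kcal/mol.

At B3LYP-D3(BJ)/def2-SVP, the (methoxycarbonyl)methyl member has a barrier of 4.4 kcal/mol and the benzyl member one of 5.8 kcal/mol; between the two lies a gap of 1.4 kcal/mol, the (methoxycarbonyl)methyl member being the lower.

The change from B3LYP/def2-SVP to B3LYP-D3(BJ)/def2-SVP moves the (methoxycarbonyl)methyl member's barrier by -1.4 kcal/mol and the benzyl member's by -1.5 kcal/mol; taken as the benzyl member's barrier less the (methoxycarbonyl)methyl member's, the gap is +1.5 kcal/mol at B3LYP/def2-SVP and +1.4 kcal/mol at B3LYP-D3(BJ)/def2-SVP, a move of 0.1 kcal/mol.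

Among 182 counted pairs that 134 reactions of the class form, by size, the median move is 1.4 kcal/mol for a barrier and 0.4 kcal/mol for a gap, and eight gaps of ten move by 1.5 kcal/mol or less; of the 113 pairs whose gap is called at B3LYP/def2-SVP, the order at B3LYP-D3(BJ)/def2-SVP is the same in 99, the reverse in none and too close to call in 14; this pair is one of those counted.

As for a further pair of this class, what the gap is at B3LYP/def2-SVP serves as the estimate at B3LYP-D3(BJ)/def2-SVP, and eight of ten stay within 1.5 kcal/mol of that; against a gap's 0.4 kcal/mol, a barrier's own median move is 1.4 kcal/mol: twice as much or more; what is counted is what the change of level does to a pair's gap, not the error of either level.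

For this pair the gap's move is 0.1 kcal/mol: within the 1.5 kcal/mol that covers eight cases of ten; the pair's order holds: the (methoxycarbonyl)methyl member has the lower barrier at B3LYP/def2-SVP and at B3LYP-D3(BJ)/def2-SVP.

How often such an estimate holds was counted on some computed cases of the class; for further cases it may hold less often.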